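Which bonds change in this allyl ether, in what sequence, and how high is the climb?

Let us go through it patiently, and start at the reactant end of the path, with the reaction as drawn: `Fc1ccc(-[c:8]2[cH:4][cH:6][c:9]([O:5][CH2:11][CH:1]=[CH2:10])[cH:7][cH:13]2)cc1>>Fc1ccc([C:8]2=[CH:4][C@@H:6]([CH2:10][CH:1]=[CH2:11])[C:9](=[O:5])[CH:7]=[CH:13]2)cc1`.

Read the left side atom by atom. The six-membered ring runs C8, C4, C6, C9, C7, C13. C8 carries the fluorophenyl ring, and C9, opposite C8 in the ring, carries O5. O5 is bonded to the methylene carbon C11, C11 is bonded to C1, and C1 has a double bond to the terminal carbon C10. C6, a ring neighbour of C9, bears a hydrogen.

Now read the right side. C6 bears that hydrogen and also the allyl chain, attached through C10. C9 is a carbonyl carbon with O5 as its oxygen, and the ring is a ketone with two carbon-carbon double bonds.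

Comparing the two sides, one bond forms, C6-C10, and one bond breaks, O5-C11. Follow the chain C10, C1, C11, O5, C9, C6: C6-C10 closes this chain of six atoms into a ring, and O5-C11, its middle bond, breaks. At the transition state that ring is a chair. C9-O5 rises to a double bond, C11-C1 rises to a double bond, and C1-C10 drops to a single bond. In the six-membered ring of the ether, C4-C8 rises to a double bond, C13-C7 likewise; C6-C9 drops to a single bond, C6-C4 likewise.

The step drawn here, read from left to right, is a Claisen-type [3,3]-sigmatropic rearrangement of an allyl vinyl or allyl aryl ether, sulfide or amine.

For the numbers to come, barriers are counted from the minimum at the reactant end of the path; unless something else is named they are given in electronic energy, in the gas phase, at B3LYP-D3(BJ)/def2-SVP. The bond orders are of Wiberg's kind, in the IAO basis.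

The two drawn bonds, C6-C10 and O5-C11, are the ones to follow. Do they change together or one after the other? Along the path O5-C11 changes before C6-C10. The path has a single stage.

Now look at C6-C10 and O5-C11 themselves: 50% into the stretch of the path in which the bonds change, the electronic energy at B3LYP-D3(BJ)/def2-SVP in the gas phase stands at 33.8 kcal/mol above the minimum at the reactant end of the path; C6-C10 is 2.25 Å long (bond order 0.32), O5-C11 is 2.10 Å long (0.32).

Where does the transition state lie? The transition state lies at 54% of the stretch of the path in which the bonds change. The climb to that saddle point comes out as a 33.9 kcal/mol barrier in electronic energy above the minimum at the reactant end of the path at B3LYP-D3(BJ)/def2-SVP in the gas phase. Beside it stands a 39.9 kcal/mol barrier in electronic energy above the minimum at the reactant end of the path at ωB97M-V/def2-TZVP//B3LYP-D3(BJ)/def2-SVP in the gas phase.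

Which of C6-C10 and O5-C11 has come further at the transition state? At the transition state, O5-C11 is further along than C6-C10. And how far have the bond changes come overall? Judged by how far the bond changes have come at the transition state, 55% on average (under 40% early, over 60% late), the transition state is central; the per cent of the stretch says where it lies on the way, which is another measure.

Stay with C6-C10 and O5-C11 once more: 99% into the stretch of the path in which the bonds change, the electronic energy at B3LYP-D3(BJ)/def2-SVP in the gas phase stands at 19.3 kcal/mol above the minimum at the reactant end of the path; C6-C10 is 1.64 Å long (bond order 0.87), O5-C11 is 2.54 Å long (0.04).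

The point at 99% of that stretch is not the path's end: its energy stands 6.6 kcal/mol above the minimum at the product end of the path. The calculation gives a reaction energy in electronic energy between the minima at the two ends of the path at B3LYP-D3(BJ)/def2-SVP in the gas phase that comes to 12.7 kcal/mol.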